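Let us put the step on the board: `[c:2]1([cH:11][c:10](C)[c:5](cc1-c1cc(n2c(n1)c(c(N)n2)/N=N/c1ccc(Cl)cc1)-c1c(Cl)n(-c2ccccc2)nc1C)Cl)[O:6][CH2:8][CH:4]=[CH2:7]>>n12nc(N)c(/N=N/c3ccc(Cl)cc3)c1nc(C1[C:2](=[O:6])[C@H:11]([CH2:7][CH:4]=[CH2:8])[C:10](C)=[C:5](C=1)Cl)cc2-c1c(C)nn(-c2ccccc2)c1Cl`. The forecaster reasoned that the six-membered carbon ring would give up its aromatic character here, and that the new carbonyl group would repay this only in part. The step is a Claisen shift of an allyl aryl ether.

We read the drawing together. In the reactant O6 sits on the ring carbon C2 and carries the allyl chain of C8, C4 and C7. C11 is one ring neighbour of C2 and bears a hydrogen. C10 bears a methyl group and C5 a chlorine, while the other ring neighbour of C2 bears the large fused heteroaryl group. In the product C11 keeps its hydrogen and is bonded to C7, and O6 is a ketone oxygen on C2. So C7-C11 forms and C8-O6 breaks. C2-C11 and C11-C10 drop to single bonds, while O6-C2 and C10-C5 rise to double bonds. In the allyl chain C7-C4 becomes a single bond and C4-C8 rises to a double bond.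

What height should all this cost? The forecaster judged that the methyl group on C10 and the chlorine on C5 would have only small effects. It reasoned that the large heteroaryl group would be remote from the forming bond, and that the fused system should matter little. The forecaster expected a barrier close to that of the unsubstituted parent ether.

And the shape of the saddle point? The forecaster pictured a transition state with more bond breaking than bond formation. It expected C8-O6 to stretch from its usual length. It expected C7-C11 to be the longer of the two, since the attacked ring carbon should resist giving up its aromatic character.

Now we leave the forecast and open the calculation. Energies and structures were computed with OrbMol v2, which is a neural network potential. Counting starts at the path's first minimum, with gas-phase electronic energy.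

We want the height of the step. For the step as drawn, the calculation gives a 35.5 kcal/mol barrier. The blind forecast of 36.5 kcal/mol for the barrier proved 1.0 kcal/mol too high. The path started from one starting conformer.

Next we look at the bonds themselves. GFN2-xTB supplied the Wiberg bond orders. How far has each bond come at the saddle point? For the two bonds drawn as forming and breaking, we have a C7-C11 bond order of 0.35 at the transition state and a C8-O6 bond order of 0.31. Around the ring we read a C2-C11 bond order of 1.19, a C11-C10 bond order of 1.24 and a C10-C5 bond order of 1.48. At the ring oxygen we have an O6-C2 bond order of 1.44. The allyl chain carries a C7-C4 bond order of 1.45 and a C4-C8 bond order of 1.49.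

Now the ether link: the computation gives C8-O6 measuring 1.44 Å at the reactant end of the path, against C8-O6 measuring 2.07 Å at the saddle. The guess of 2.25 Å for C8-O6 came out 0.18 Å too long.

The new carbon-carbon bond comes out with a C7-C11 separation of 1.56 Å at the end of the path, beside C7-C11 measuring 2.15 Å in the transition state. The forecast of 2.35 Å for C7-C11 turned out 0.20 Å too long. The potential was trained to match ωB97M-V in def2-TZVPD. The energy of the saddle point was lowered by three tenths of a kcal/mol, a correction fitted to DFT on similar steps.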